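The phenyl member: `c1ccc([N+:8](=[CH2:4])[O-:5])cc1.N#CC[CH:1]=[CH2:6]>>N#CC[C@@H:1]1[O:5][N:8](c2ccccc2)[CH2:4][CH2:6]1`

The ethyl member: `CC[N+:8](=[CH2:4])[O-:5].N#CC[CH:1]=[CH2:6]>>CC[N:8]1[CH2:4][CH2:6][C@@H:1](CC#N)[O:5]1`

Read from left to right, both reactions drawn here are of one class: each is a 1,3-dipolar cycloaddition of a nitrone to an alkene.

Same in both: the alkene partner, `[CH2:6]=[CH:1]CC#N`, with C6 as its methylene end and C1 as the inner alkene carbon, which carries a cyanomethyl group. Also the same: the reacting core of the nitrone. Methylene carbon C4 is double-bonded to N8, and O5 is singly bonded to N8; N8 has a formal plus charge, O5 a formal minus charge. Two bonds form in each reaction: C4-C6 and O5-C1. No bond breaks outright as drawn. C4-N8 drops to a single bond. C6-C1 drops to a single bond. The drawn products carry no formal charges.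

The one group that changes is the group on N8. In the phenyl member, N8 carries a phenyl ring, attached through a ring carbon; in the ethyl member, N8 carries an ethyl group, attached through its methylene carbon. Either way, the group sits directly on a reacting atom. N8 is the dipole's middle atom: it takes no new bond itself, and its neighbours C4 and O5 each take one. Each product is a saturated five-membered ring, running O5, N8, C4, C6, C1, with the cyanomethyl group on C1 and the varied group on N8.

The barriers are given at B3LYP-D3(BJ)/def2-SVP, in the gas phase, all of them; no lower barrier is named where the two lie within 1.0 kcal/mol; a barrier means, for both members, the height above the separated molecules; no structure is optimised anew for the other kind of energy: geometries and harmonic frequencies are those of B3LYP-D3(BJ)/def2-SVP; the zero-point-corrected energy is the electronic energy plus the zero-point energy of the harmonic vibrations. The members are compared by their endo transition states, and the exo ones are left out.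

For the phenyl member the barrier in electronic energy is 2.2 kcal/mol, for the ethyl member it is 5.7 kcal/mol: the two lie 3.5 kcal/mol apart, and the phenyl member has the lower barrier.

In the zero-point-corrected energy the barrier is 3.9 kcal/mol for the phenyl member and 7.3 kcal/mol for the ethyl member; the phenyl member's is the lower by 3.4 kcal/mol.

From electronic energy to the zero-point-corrected energy the phenyl member's barrier moves by +1.7 kcal/mol and the ethyl member's by +1.6 kcal/mol; with its sign, as the ethyl member's barrier less the phenyl member's, the gap reads +3.5 kcal/mol and then +3.4 kcal/mol: a move of 0.1 kcal/mol.

Across 161 counted pairs of 208 reactions in this class, 1.6 kcal/mol is the median size of a barrier's move and 0.2 kcal/mol that of a gap's; eight of ten gaps move by 0.4 kcal/mol or less; counted over the 97 pairs whose gap is called in electronic energy: the same order in the zero-point-corrected energy in 88, the other order in none, too close to call in 9; the count takes in this pair too.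

Turning to a further pair of the class, carry the gap over from electronic energy to the zero-point-corrected energy unchanged and allow 0.4 kcal/mol, which covers eight cases of ten; the barriers themselves move at least twice as far: 1.6 kcal/mol in the median against 0.2 kcal/mol; these numbers leave aside how near the harmonic treatment comes to the truth.

For this pair the gap's move is 0.1 kcal/mol: within the 0.4 kcal/mol that covers eight cases of ten; the order of the two holds, with the phenyl member the lower in electronic energy as in the zero-point-corrected energy.

How often such an estimate holds was counted on some computed cases of the class; for further cases it may hold less often.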